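What happens, bond by bond, when these two molecules join into one ring?

Start with the bonds to be made and broken in `C=C/[CH:8]=[N+:3](/C)[O-:1].CO/[CH:7]=[CH:4]/C>>C=C[C@@H:8]1[N:3](C)[O:1][C@@H:7](OC)[C@@H:4]1C`. C8-C4 and O1-C7 are the new bonds, and both form between the two molecules. C8-N3 and C4-C7 each drop to a single bond. No bond is lost outright.

Now look at what those atoms carry. In the first molecule, N3 bears a formal positive charge and a methyl group, O1 bears a formal negative charge, and C8 bears a vinyl group. In the second molecule, C7 bears a methoxy group and C4 bears a methyl group. C8 and O1 are the two ends of the chain C8, N3, O1, and C4 and C7 are the two ends of the double bond. The drawn product holds a five-membered ring. Going round it, you meet O1, N3, C8, C4 and C7, and the vinyl group, the methoxy group and both methyl groups all stay on as substituents of that ring.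

As drawn, from left to right, this step is a 1,3-dipolar cycloaddition of a nitrone to an alkene. The transition state has the exo shape, with the methyl group on C4 as the reference group, and its reacting atoms form a ring of five atoms.

Two conventions before we walk along the path. Unless something else is named, barriers are counted from the complex of the two partners and given in electronic energy, in the gas phase, at B3LYP-D3(BJ)/def2-SVP. Also, by bond order is meant the Wiberg bond order in the IAO basis, by charge the IAO charge. The path runs in one stage.

Keep your eye on the atom pairs C8-C4 and O1-C7. Once 3% of the stretch of the path in which the bonds change lies behind, the electronic energy at B3LYP-D3(BJ)/def2-SVP in the gas phase has come to 7.6 kcal/mol above the complex of the two partners; C8-C4 measures 2.75 Å (bond order 0.05), O1-C7 measures 2.51 Å (0.06).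

Where does the transition state lie? The transition state comes at 48% of the stretch of the path in which the bonds change. How far have the two forming bonds come there? The two forming bonds have made 39% of their change in bond order at the transition state, on average: by that measure (under 40% early, over 60% late) it is early; where it lies on the way, in per cent of the stretch, is another measure. How high is the barrier? The calculation gives a 20.1 kcal/mol barrier in electronic energy above the complex of the two partners at B3LYP-D3(BJ)/def2-SVP in the gas phase. Beside it stands a 22.9 kcal/mol barrier in electronic energy above the complex of the two partners at ωB97M-V/def2-TZVP//B3LYP-D3(BJ)/def2-SVP in the gas phase.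

Return now to the atoms C8, C4, O1 and C7, and read their distances again. Once 75% of the stretch of the path in which the bonds change lies behind, the electronic energy at B3LYP-D3(BJ)/def2-SVP in the gas phase has come to 8.8 kcal/mol above the complex of the two partners; C8-C4 measures 1.87 Å (bond order 0.76), O1-C7 measures 1.80 Å (0.66). The path goes on beyond the point at 75% of that stretch: the energy there is still 26.2 kcal/mol above the minimum at the product end of the path. The calculation finds a -17.4 kcal/mol reaction energy in electronic energy between the minima at the two ends of the path at B3LYP-D3(BJ)/def2-SVP in the gas phase. B3LYP-D3(BJ)/def2-SVP puts this step's reaction energy too high: on the same geometries ωB97M-V/def2-TZVP gives -26.8 kcal/mol.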